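Which bonds have to be made and broken, by their atom labels, in `[N-:5]=[N+:3]=[O:4].CC(=O)[C:9]1=[CH:1]CCCC1>>CC(=O)[C@:9]12CCCC[C@H:1]1[O:4][N:3]=[N:5]2`? The step drawn here, read from left to right, is a 1,3-dipolar cycloaddition of nitrous oxide to an alkene. Take the two bonds that form: O4-C1 and N5-C9. What do they join? Look at the two molecules on the left. One is nitrous oxide, drawn as a chain of three atoms with N3 in the middle, N5 at one end and O4 at the other. N5 carries the negative formal charge, N3 carries the positive one, and O4 carries none. The chain is drawn with two double bonds, O4-N3 and N5-N3. The other molecule is an alkene: a six-membered carbon ring with one double bond, C1-C9. What sits at those two carbons? C9 bears an acetyl group, joined through its carbonyl carbon, and a ring methylene. C1 bears one hydrogen and a ring methylene. Now read across the arrow. C1-C9 drops to a single bond, and O4-N3 drops to a single bond. N5-N3 is drawn as a double bond on both sides. Does any atom leave? None does: every atom of both molecules ends up in the one product. What is new in that product? A five-membered ring of O4, N3, N5, C9 and C1, fused to the carbon ring along C1-C9. C9 now bears N5 beside its acetyl group, C1 bears O4 beside its hydrogen, the formal charges are gone, and both carbons are drawn as stereocentres. Gas phase, electronic energies, barriers from the separated molecules; the geometries come from B3LYP-D3(BJ)/def2-SVP. This step's barrier reads 31.7 kcal/mol at B3LYP/def2-SVP and 24.9 kcal/mol at B3LYP-D3(BJ)/def2-SVP, a move by -6.8 kcal/mol. The class's own record, 75 steps computed alike: a median move of -5.7 kcal/mol, eight of ten from -6.5 kcal/mol to -4.7 kcal/mol: this step lies under the lower end of that span. In eight of ten or more of these steps the class's median, added to the barrier at B3LYP/def2-SVP, gave the barrier at B3LYP-D3(BJ)/def2-SVP to within 1.0 kcal/mol: on a next step of the class computed alike allow for that much. Held against this step: the sum, 26.0 kcal/mol, lies 1.1 kcal/mol from the barrier at B3LYP-D3(BJ)/def2-SVP, 24.9 kcal/mol: outside the allowance.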